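`C[C:3]1([C:7]#N)[O:9][CH:5]1[N:1]=[C:4]=N`

C3 carries a methyl group and a cyano group, whose carbon is C7. C3 also sits in a three-membered ring with O9 and C5. C5 bears N1 of a carbodiimide whose central carbon is C4. The reaction as drawn is `C[C:3]1([C:7]#N)[O:9][CH:5]1[N:1]=[C:4]=N>>[H]/N=[C:4]([C:7]#N)\[N:1]=[CH:5]/[C:3](C)=[O:9]`.

Which bonds must change? C4-C7 forms, while C3-C7 and C5-O9 break, so the cyano group moves from C3 to C4 and the ring opens. C3-O9 rises to a double bond, C5-N1 rises to a double bond, and C4-N1 drops to a single bond. At the transition state the reacting atoms form a ring of six atoms.

What might one foresee from these structures? The forecaster reasoned that N1 would lend its lone pair to C5 as C5-O9 lengthened. It expected ring opening to be the easier part of the motion and C5-O9 to change ahead of C3-C7. The forecaster pictured two stages within a single saddle, with ring opening and then transfer of the cyano group to C4. The forecaster concluded that the transition state would be central, with the cyano group essentially detached from C3 and the ring already open. The opening of the ring and the electrophilic C4 should lower the barrier, and the loss of C3-C7 should cost something.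

Two conventions come next. Barriers are counted from the minimum at the reactant end of the path; unless something else is named they are given in electronic energy, in the gas phase, at B3LYP-D3(BJ)/def2-SVP. Charges are IAO charges and bond orders are Wiberg bond orders in the IAO basis.

Where do C4-C7, C3-C7 and C5-O9 stand partway up? 26% into the stretch of the path in which the bonds change, the electronic energy at B3LYP-D3(BJ)/def2-SVP in the gas phase stands at 32.9 kcal/mol above the minimum at the reactant end of the path; C4-C7 is 2.44 Å long (bond order 0.04), C3-C7 is 1.52 Å long (0.93), C5-O9 is 1.88 Å long (0.60).

How high is the top of the path? The calculation arrives at a barrier in electronic energy above the minimum at the reactant end of the path at B3LYP-D3(BJ)/def2-SVP in the gas phase that comes to 51.0 kcal/mol. Beside it stands a barrier in electronic energy above the minimum at the reactant end of the path at ωB97M-V/def2-TZVP//B3LYP-D3(BJ)/def2-SVP in the gas phase that comes to 58.1 kcal/mol. The blind forecast of 24.0 kcal/mol for the barrier in electronic energy above the minimum at the reactant end of the path at B3LYP-D3(BJ)/def2-SVP in the gas phase was 27.0 kcal/mol too low.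

Where does the transition state lie? The transition state lies at 54% of the stretch of the path in which the bonds change. The blind forecast that the transition state would be central holds: judged by how far the bond changes have come, the transition state is central.

Do C5-O9 and C4-C7 change together or one after the other? Along the path C4-C7 lags behind C5-O9. C5-O9 reaches half of its change at 37% of the stretch of the path in which the bonds change, and C4-C7 reaches half of its change at 63% of that stretch.

For C5-O9 against C3-C7, the blind forecast that C5-O9 would change before C3-C7 along the path has the numbers leaning for it: partway up they put C5-O9 ahead, though not by enough on every measure for a firm call. The forecast that the path would run in two stages does not hold: along the path the bonds change in one stage.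

How do C4-C7, C3-C7 and C5-O9 stand near the close of the stretch? 99% into the stretch of the path in which the bonds change, the electronic energy at B3LYP-D3(BJ)/def2-SVP in the gas phase stands at 5.5 kcal/mol above the minimum at the reactant end of the path; C4-C7 is 1.50 Å long (bond order 0.97), C3-C7 is 2.29 Å long (0.08), C5-O9 is 2.25 Å long (0.09).

At 99% of that stretch the path is not yet at its end: the energy there lies 16.8 kcal/mol above the minimum at the product end of the path. The step has a -11.3 kcal/mol reaction energy in electronic energy between the minima at the two ends of the path at B3LYP-D3(BJ)/def2-SVP in the gas phase.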